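On seeing the structures, the forecaster thought of a rearrangement in which six atoms trade their bonds around a ring. Let us set the scene before we follow that thought. The starting compound is `CN(C)[C:7](=[CH2:2])[O:4][CH2:8]/[CH:3]=[CH:5]/OC(F)(F)F`. You can read the changes straight off the drawing. C2-C5 forms. O4-C8 breaks. C7-O4 rises to a double bond, and so does C8-C3. C2-C7 drops to a single bond, and C3-C5 does likewise. What comes out is `CN(C)[C:7]([CH2:2][C@H:5](OC(F)(F)F)[CH:3]=[CH2:8])=[O:4]`, with a dimethylamide group at one end and a vinyl group at the other. The reacting atoms make a ring of six at the saddle point, in a chair.

What did the forecaster make of the substituents? The forecaster reasoned that the dimethylamino group on C7 would push electron density toward C2 and would steady positive character at C7 as the carbon-oxygen bond gives way. It reasoned that the trifluoromethoxy group on C5 should count for next to nothing, or should hold the reaction back slightly. The forecaster argued that turning the starting compound into an amide should pull the barrier down as well. The barrier was therefore expected to lie below that of a plain allyl vinyl ether. For the geometry the forecaster pictured a saddle point where the breaking carbon-oxygen bond would already be stretched and the new carbon-carbon bond would still be long. The forecaster judged that neither bond would be close to its starting or its final value, and it concluded that the transition state should be central.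

Now to the calculation, geometry ahead of energy. How long is the new bond at the saddle point? The optimised structure has a C2-C5 distance of 2.35 Å at the transition state, against a C2-C5 distance of 1.54 Å at the product end of the path. The blind forecast of 2.35 Å for C2-C5 at the transition state came out exactly right, which counts as a hit. And the bond that goes? It starts from an O4-C8 distance of 1.44 Å at the reactant end of the path, and the saddle point shows an O4-C8 distance of 1.86 Å at the transition state. On that length, the forecast of 2.02 Å for O4-C8 came out 0.16 Å too long. The motion across the saddle point has a single imaginary frequency of 509i cm-1.

How high is the climb? You need the convention here: barriers are counted from the minimum at the reactant end of the path; unless something else is named they are given in electronic energy, in the gas phase, at B3LYP-D3(BJ)/def2-SVP. The calculation finds a barrier of 18.6 kcal/mol in electronic energy above the minimum at the reactant end of the path at B3LYP-D3(BJ)/def2-SVP in the gas phase. The blind forecast of 22.0 kcal/mol for the barrier in electronic energy above the minimum at the reactant end of the path at B3LYP-D3(BJ)/def2-SVP in the gas phase came out 3.4 kcal/mol too high. At the other end of the path you meet a -31.6 kcal/mol reaction energy in electronic energy between the minima at the two ends of the path at B3LYP-D3(BJ)/def2-SVP in the gas phase, and the path runs in one stage.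

How far have the bonds come at the top? A word on the bookkeeping: charges are IAO charges and bond orders are Wiberg bond orders in the IAO basis. In these terms C2-C5 stands at 31% of its change in bond order at the transition state, and O4-C8 stands at 48% of its change in bond order. As a single figure, the two forming and breaking bonds have made 40% of their change in bond order on average. Where does that put the saddle point along the path? As for its position, the blind forecast that the transition state would be central does not hold: the saddle point is early.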